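On seeing `[C:8](#[CH:5])COc1c2c(on1)[C@@H](C)CCNC2.C1([N:6]=[N+:7]=[N-:9])CCCCC1>>[n:6]1([cH:5][c:8](COc2noc3c2CNCC[C@@H]3C)[n:9][n:7]1)C1CCCCC1`, the forecaster thought that neither partner was strongly activated. The forecaster saw the drawings, the bonds that change, the method and what was asked, and no number. In the reactants C5 is the terminal carbon of the triple bond, C8 carries the oxymethylene arm, and N6 carries the cyclohexyl group. In the product C5, C8, N6, N7 and N9 belong to one ring, and C5-N6 and C8-N9 are new bonds. The reaction is a cycloaddition of an azide to a terminal alkyne that gives the 1,4-triazole.

The forecaster reasoned that the ether oxygen would withdraw electrons only mildly through the bonds. It thought that the cyclohexyl group would have little effect on the azide. The forecaster judged the isoxazole and the seven-membered amine ring too remote to act directly on the reacting atoms. In the gas phase these rings might add a weak contact with the azide at the transition state, and that contact should trim the barrier slightly. The main cost would be bending the azide and the alkyne away from linearity and overcoming closed-shell repulsion. The forecaster reasoned that a strongly downhill reaction should have an early transition state with both forming bonds long. It expected only mild asynchrony. It thought that N9, as the terminal azide nitrogen, would carry its developing bond well, so C8-N9 should be a little shorter even with the substituent on C8. C5-N6 should be slightly longer, with N6 bearing the cyclohexyl group.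

The source of energies and geometries is OrbMol v2, a neural network potential. The potential imitates ωB97M-V/def2-TZVPD. Energies and geometries both carry a correction from a small network trained on related steps at the potential's target DFT level. For the energies, the measure is gas-phase electronic energy, from the separated molecules. For this pair of reactants the calculation yields an activation barrier of 18.1 kcal/mol. The blind forecast of 17.0 kcal/mol for the barrier turned out 1.1 kcal/mol too low. The step as a whole has an energy of reaction of -79.0 kcal/mol between the isolated, relaxed molecules of the two sides. The path started from a single initial conformer.

Next comes the bonding. Bond orders (Wiberg) and charges are those of GFN2-xTB. The saddle point has C5-N6 with a bond order of 0.26 at the saddle and C8-N9 with a bond order of 0.26. The bonds of the alkyne and the azide appear in the same structure as C5-C8 with a bond order of 2.59, N6-N7 with a bond order of 1.48 and N7-N9 with a bond order of 2.08.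

The product side has a C5-N6 separation of 1.35 Å at the end of the path and C8-N9 measuring 1.36 Å at the product end of the path. The optimised saddle point shows C5-N6 of length 2.15 Å. The guess of 2.16 Å for C5-N6 ended up 0.01 Å too long. Its partner bond appears there as C8-N9 measuring 2.14 Å in the transition structure. The forecast of 2.10 Å for C8-N9 proved 0.04 Å too short.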